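`Clc1ccc([C:3]#[N+:5][S-:2])cc1.COC[C:7]#[CH:6]>>COC[c:7]1[c:3](-c2ccc(Cl)cc2)[n:5][s:2][cH:6]1`

`Clc1ccc([C:3]#[N+:5][S-:2])cc1.C[C:7]#[CH:6]>>C[c:7]1[c:3](-c2ccc(Cl)cc2)[n:5][s:2][cH:6]1`

Taken from left to right as drawn, the one reaction is a 1,3-dipolar cycloaddition of a nitrile sulfide to an alkyne and so is the other.

The single change between the two structures is the group on C7: a methoxymethyl group in the methoxymethyl member, a methyl group in the methyl member. On the left-hand side of each reaction stand two molecules. One is common to both members: a nitrile sulfide in which a para-chlorophenyl group is attached to C3, C3 is triply bonded to N5, and N5, with a formal positive charge, is bonded to S2, with a formal negative charge. The other is a terminal alkyne, with C7 triply bonded to C6 and a hydrogen on C6. On the right-hand side of each member stands one neutral molecule, an isothiazole, with a five-membered ring of one sulfur, one nitrogen and three carbons. The right-hand side has two bonds that the left-hand side has not: C3-C7 and S2-C6 form, and these close the ring. The triple bonds C3-N5 and C7-C6 are gone; both atom pairs stay bonded as members of the ring. On both sides the changed group stands directly on C7, an atom whose bonds change: on an alkyne carbon at the left, and at the right on a ring carbon between C3 and C6. In the methoxymethyl member, one carbon separates the group's oxygen from C7.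

Reactants and products keep the structures optimised at B3LYP-D3(BJ)/def2-SVP, where their harmonic frequencies are computed as well; one definition serves both members: right-hand side less left-hand side, taken between the separate, relaxed molecules of the two sides; neither the level nor the medium changes: each number is a reaction energy at B3LYP-D3(BJ)/def2-SVP in the gas phase; two reaction energies within 1.0 kcal/mol of each other are too close to call; otherwise the more negative one is named as the lower; in the zero-point-corrected energy each molecule's electronic energy is raised by the zero-point energy of its harmonic vibrations.

In electronic energy the reaction energy of the methoxymethyl member is -82.5 kcal/mol and that of the methyl member -77.2 kcal/mol: a difference of 5.3 kcal/mol, and the methoxymethyl member lies lower.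

The methoxymethyl member's reaction energy in the zero-point-corrected energy amounts to -78.0 kcal/mol, the methyl member's to -72.7 kcal/mol; the two differ by 5.3 kcal/mol, with the methoxymethyl member the lower.

Run the methyl member's reaction forwards and the methoxymethyl member's backwards, on paper: the energy of that exchange is the methyl member's reaction energy less the methoxymethyl member's.

On going from electronic energy to the zero-point-corrected energy the reaction energy of the methoxymethyl member shifts by +4.5 kcal/mol, the one of the methyl member by +4.5 kcal/mol: the difference stays at +5.3 kcal/mol, the same to the tenth.

For 363 pairs from 281 reactions of the class, one reaction energy shifts by 4.0 kcal/mol and a pair's difference by 0.1 kcal/mol (median sizes); in eight pairs out of ten the difference changes by 0.3 kcal/mol at most; ranking is possible in electronic energy for 186 pairs: in the zero-point-corrected energy the ranking comes out the same in 178, opposite in none, too close to call in 8; that count includes this pair.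

For one more pair from the class, the difference in electronic energy is kept as the estimate in the zero-point-corrected energy, with 0.3 kcal/mol either way covering eight cases out of ten; of the 186 ranked pairs the ranking survives in 178; for a single reaction energy the median shift is 4.0 kcal/mol, two times the difference's 0.1 kcal/mol or more; the accuracy of the harmonic treatment is not what these counts test.

The rule holds exactly here: the difference is the same to the tenth at both settings; in electronic energy as in the zero-point-corrected energy, the lower reaction energy belongs to the methoxymethyl member.

How often such an estimate holds was counted on some computed cases of the class; for further cases it may hold less often.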